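`C=C/[CH:6]=[CH:8]\[CH:3]=[CH:1]/[CH2:7]COC(C)=O>>C=C[CH2:6]/[CH:8]=[CH:3]\[CH:1]=[CH:7]\COC(C)=O`

`C=C/[CH:6]=[CH:8]\[CH:3]=[CH:1]/[CH2:7]C1CCC1>>C=C[CH2:6]/[CH:8]=[CH:3]\[CH:1]=[CH:7]\C1CCC1`

Taken from left to right as drawn, each of the two reactions is a [1,5]-sigmatropic hydrogen shift.

The two structures differ at one position: C7 carries an acetoxymethyl group in the acetoxymethyl member and a cyclobutyl group in the cyclobutyl member. On the left-hand side of each reaction stands an open-chain triene. Its chain runs from a terminal vinyl unit through C6, C8, C3 and C1 to C7, with double bonds between C6 and C8 and between C3 and C1. C7 is a saturated carbon there and bears H7 and the varied group. On the right-hand side stands an open-chain isomer in which C6 is the saturated carbon, bearing the former H7 and joined to the vinyl unit, and the chain from C8 to C7 is a diene. The same changes separate the two sides in both members. H7-C6 forms and H7-C7 breaks. C7-C1 rises to a double bond, and C3-C8 rises to a double bond. C1-C3 drops to a single bond, and C8-C6 drops to a single bond. The varied group stands directly on C7, an atom whose bonds change, on both sides: on the left it shares that carbon with H7, and on the right it sits at the end of the double bond to C1.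

Which member has the lower, that is the more negative, reaction energy is said only for differences above 1.0 kcal/mol; structures are not part of the comparison: reactants and products are the gas-phase ones in both media; neither the kind of energy nor the level changes: each number is an electronic reaction energy at B3LYP-D3(BJ)/def2-SVP; right-hand side less left-hand side, taken between the reactant and the product, each at its lowest located minimum: that is either member's reaction energy.

Taken in the gas phase, the reaction energy is 7.7 kcal/mol in the acetoxymethyl member's case and 4.9 kcal/mol in the cyclobutyl member's; the cyclobutyl member's reaction energy is the lower of the two, by 2.8 kcal/mol.

The acetoxymethyl member has a reaction energy of 8.0 kcal/mol in a conductor-like polarizable continuum model of acetonitrile, the cyclobutyl member one of 5.0 kcal/mol; the two differ by 3.0 kcal/mol, with the cyclobutyl member the lower.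

The difference, the cyclobutyl member's reaction energy less the acetoxymethyl member's, is what a formal exchange would cost or give: the cyclobutyl member's reaction forwards together with the acetoxymethyl member's backwards.

The acetoxymethyl member's reaction energy shifts by +0.3 kcal/mol between the gas phase and the conductor-like model of acetonitrile; the cyclobutyl member's shifts by +0.1 kcal/mol: the difference goes from -2.8 kcal/mol to -3.0 kcal/mol, a change of 0.2 kcal/mol.

In this class, where 206 pairs of 137 reactions are counted, signs aside, the median is 0.3 kcal/mol for a reaction energy's shift and 0.3 kcal/mol for a difference's change, and 0.8 kcal/mol bounds the change in eight pairs out of ten; a lower member can be named in the gas phase in 120 pairs: in the conductor-like model of acetonitrile the same member is lower in 91, the other in none, and the call is too close in 29; this pair was itself counted for the class.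

For a pair of the class that was not counted, take the difference in the conductor-like model of acetonitrile to be its value in the gas phase: within 0.8 kcal/mol of that value eight times out of ten; the ranking is kept in 91 of 120 ranked pairs; for a single reaction energy the median shift, 0.3 kcal/mol, is not above the 0.3 kcal/mol by which a difference changes; the accuracy of the continuum model is not what these counts test.

This pair: a change of 0.2 kcal/mol in the difference, within the 0.8 kcal/mol that covers eight pairs in ten; the ranking is the same both times: the cyclobutyl member lies lower in the gas phase and in the conductor-like model of acetonitrile.

How often such an estimate holds was counted on some computed cases of the class; for further cases it may hold less often.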